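Exam question: in the step `C1C[C@@H](NC(=O)c2ccc(-c3ccccc3)cc2)C(N(CC1)CC(N(c1[c:2]c(ccc1OC)CN)C[CH:9]=[CH2:6])=O)=O>>c1c(ccc(c1)C(N[C@H]1C(=O)N(CCCC1)CC(=O)N1C[C@H:9]([c:2]2c(CN)ccc(OC)c12)[CH2:6])=O)-c1ccccc1`, which bonds change, what does the transition state look like, and how high does the barrier lie?

C9-C2 has to form, C6-C9 falls to a single bond, and no bond breaks as drawn. C2 is the radical carbon of the benzene ring, C9 is the inner carbon of the allyl double bond, and C6 is its terminal methylene carbon. In kind, the step is a five-membered ring closure by an aryl radical on an allyl group. The two ring carbons beside C2 carry the aminomethyl group and the amide nitrogen. That nitrogen holds the allyl group through its methylene carbon, so the new ring contains C2, C9, this methylene carbon, the nitrogen and the aromatic carbon bonded to the nitrogen. In the product, C6 is a methylene radical outside the new ring.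

How close are C9 and C2 at the saddle, and how far has C6-C9 stretched there? The reactant has a C6-C9 length of 1.32 Å at the path's start. The transition state shows C9-C2 measuring 2.31 Å at the saddle point, together with a C6-C9 length of 1.35 Å in the transition state. The optimised product has a C9-C2 distance of 1.53 Å at the product end, alongside C6-C9 measuring 1.48 Å at the path's product end.

What is the barrier, and where does the step finish? For the energies, counting starts at the starting minimum, in gas-phase free energy (298 K and 1 atm, Grimme's treatment of low modes). The origin of the energies and structures is the neural network potential OrbMol v2. The ring closure has a barrier that comes to 4.4 kcal/mol. The step finishes with a reaction energy of -29.8 kcal/mol from the first minimum to the last. The path began from a single starting conformer. The potential was fitted to ωB97M-V/def2-TZVPD.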